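Start at the reactant end of the path, where every bond still stands as drawn on the left of this scheme: `[CH:5]#[N+:1][S-:8].COC(=O)[C:9](SC)=[CH2:7]>>COC(=O)[C@:9]1(SC)[S:8][N:1]=[CH:5][CH2:7]1`. The step drawn here, read from left to right, is a 1,3-dipolar cycloaddition of a nitrile sulfide to an alkene. As with any scheme I am about to run, I go through the two molecules atom by atom. One molecule, `[CH:5]#[N+:1][S-:8]`, is a chain of three heavy atoms. C5 carries one hydrogen and no other group, and a triple bond joins it to N1. N1 has the formal positive charge. A single bond joins it to S8, which has the formal negative charge and carries no further group. The other molecule, `COC(=O)[C:9](SC)=[CH2:7]`, is the alkene, and its double bond runs between C7 and C9. C7 is a plain methylene end with two hydrogens. C9 has no hydrogen: it bears a methylthio group and a methyl ester group, both on that one carbon.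

Now read across to the right-hand side, where two bonds form. C5-C7 is a new bond, joining the hydrogen-bearing end of the nitrile sulfide to the methylene end of the alkene. S8-C9 is the other new bond, joining the sulfur end to the carbon with the two groups. Each end of the three-atom chain meets one end of the alkene, so a ring closes. Nothing breaks outright on this scheme; two bonds change their order in the same step. C7-C9 drops to a single bond. C5-N1, triple on the left, is drawn double on the right. The link between nitrogen and sulfur is drawn single on both sides.

The product is `COC(=O)[C@:9]1(SC)[S:8][N:1]=[CH:5][CH2:7]1`, a five-membered ring. Going round it, the atoms are C9, S8, N1, C5 and C7, and then C9 again. The formal charges are gone from the drawing. C5 keeps its one hydrogen and is now a ring carbon double-bonded to N1. C7 keeps its two hydrogens and is now a ring methylene. C9 keeps both of its groups, so it carries two sulfur atoms, one in the ring and one in the methylthio group, along with the ester carbon and C7. The product is drawn with one defined configuration at C9.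

Counted from the complex of the two partners, the energies are electronic, at B3LYP-D3(BJ)/def2-SVP in the gas phase; how far a bond has come is measured by the share made of its change in Wiberg bond order from end to end of the path. 8.4 kcal/mol is the barrier, -37.3 kcal/mol the reaction energy. The saddle point has C5-C7 at 2.17 Å (bond order 0.31) and S8-C9 at 3.17 Å (bond order 0.13). At the saddle point the two forming bonds have come 22% of their way on the mean; its class, 410 steps computed alike, has a median of 27%, with eight of ten from 22% to 32%: this step lies at the lower edge of that span, within a point of its end. These steps split at their median reaction energy, -33.6 kcal/mol: the more downhill half has its saddle points at a median of 26%, the other half at 29%: in this class the bonds have come less far at the saddle points of the more downhill steps; this step is of the more downhill half. Its class beside two others computed alike, in the order of their median reaction energies; each gives that median and the median of how far the bonds have come at the saddle points: this step's own class, 410 steps: -33.6 kcal/mol, 27%; 251 steps of the kind a [2+2] cycloaddition of two ketenes to a 4-alkylidene beta-lactone (the diketene type): -30.8 kcal/mol, 33%; 210 steps of the kind an electrocyclic ring opening of a cyclobutene: -9.5 kcal/mol, 45%. A next step of this step's class has 5 points to allow for around the class's median: eight of ten or more of its steps keep within that; less far the more downhill that next step is. With the geometries unchanged, a better level, ωB97M-V/def2-TZVP, gives this step a barrier of 13.8 kcal/mol and a reaction energy of -45.3 kcal/mol. At ωB97M-V/def2-TZVP the median reaction energy for this step's class would be about -44 kcal/mol in place of -33.6 kcal/mol.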